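`CC(=O)O/[CH:5]=[CH:1]/[CH:8]=[CH2:4].O=[N+]([O-])[CH:9]=[CH2:7]`

Each of the four reactions joins the same diene, `[CH2:4]=[CH:8]/[CH:1]=[CH:5]/OC(C)=O`, to an alkene that carries one group. On the diene an acetoxy group sits on C5, one terminus of the chain of C5, C1, C8 and C4, and the other terminus, C4, is an unsubstituted methylene end. On the alkene C7 is likewise a methylene end, and C9 bears the group that changes from member to member. The nitro member serves as the example: `CC(=O)O/[CH:5]=[CH:1]/[CH:8]=[CH2:4].O=[N+]([O-])[CH:9]=[CH2:7]>>CC(=O)O[C@H:5]1[CH:1]=[CH:8][CH2:4][C@@H:9]([N+](=O)[O-])[CH2:7]1`. In every member C4-C9 forms and C5-C7 forms, and the reacting atoms make a ring of six atoms. C8-C1 rises to a double bond, while C4-C8, C1-C5 and C9-C7 each drop to a single bond. In the product C7 lies between C5 and C9 in a ring of six carbons.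

The partners are `[CH2:7]=[CH:9][N+](=O)[O-]` for nitro, `[CH2:7]=[CH:9]C(=O)OC` for methoxycarbonyl, `[CH2:7]=[CH:9]C#N` for cyano and `[CH2:7]=[CH:9]C=O` for formyl. Three of these groups reach C9 through a carbon atom, and the nitro group reaches it through a nitrogen atom with a formal positive charge. In the methoxycarbonyl and formyl groups that carbon is double-bonded to oxygen, and the methoxycarbonyl group has a methoxy oxygen on the same carbon. In the cyano group it is triple-bonded to nitrogen.

The forecaster reasoned that the barrier would depend chiefly on how strongly the group on C9 would withdraw electrons. The forecaster expected that the nitro group would be the strongest acceptor of the four and would give the lowest barrier. The formyl group should come next, as an acceptor stronger than the ester. The forecaster thought that the cyano group would withdraw somewhat less than the formyl group and would follow it. The forecaster judged that the alkoxy oxygen of the methoxycarbonyl group would donate back into the carbonyl and that this group would be the weakest acceptor, with the highest barrier.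

For all that follows, energies are given in electronic energy at ωB97M-V/def2-TZVP//B3LYP-D3(BJ)/def2-SVP in the gas phase, unless something else is named, and a barrier is counted from the separated molecules. Now the sequence of barriers. The blind forecast that the barriers would rise in the order the nitro member, the formyl member, the cyano member and the methoxycarbonyl member does not hold: in rising order of the barrier in electronic energy above the separated molecules at ωB97M-V/def2-TZVP//B3LYP-D3(BJ)/def2-SVP in the gas phase: the nitro member, 14.0 kcal/mol; the formyl member, 15.8 kcal/mol, and the methoxycarbonyl member, 15.8 kcal/mol, about the same; the cyano member, 17.9 kcal/mol. Across the series this amounts to a range of 3.9 kcal/mol between the lowest and the highest value of the barrier in electronic energy above the separated molecules at ωB97M-V/def2-TZVP//B3LYP-D3(BJ)/def2-SVP in the gas phase in the series. Beside that figure stands a range of 4.9 kcal/mol between the lowest and the highest value of the barrier in electronic energy above the separated molecules at B3LYP-D3(BJ)/def2-SVP in the gas phase in the series.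

Does the reaction energy change along with the barrier from member to member? In rising order of the reaction energy in electronic energy between the separate, relaxed molecules of the two sides at ωB97M-V/def2-TZVP//B3LYP-D3(BJ)/def2-SVP in the gas phase: the nitro member, -51.6 kcal/mol; the methoxycarbonyl member, -47.7 kcal/mol, and the cyano member, -47.6 kcal/mol, about the same; the formyl member, -45.7 kcal/mol.

The transition states come next, and with them the terms for charge and bond order: the charges are IAO charges and the bond orders are of Wiberg's kind, in the IAO basis, at B3LYP-D3(BJ)/def2-SVP. The transition state is early in all four members. How long are the two forming bonds in the four structures? In rising order of the length of C4-C9 at the transition state: the nitro member, 2.32 Å, and the cyano member, 2.33 Å, and the methoxycarbonyl member, 2.33 Å, about the same; the formyl member, 2.41 Å. On the other forming bond, in rising order of the length of C5-C7 at the transition state: the formyl member, 2.11 Å; the methoxycarbonyl member, 2.15 Å, and the cyano member, 2.16 Å, and the nitro member, 2.17 Å, about the same.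

Bond orders give a second measure of the same two bonds. C5-C7 is further along than C4-C9 at the transition state of the formyl member. In numbers, C5-C7 has covered 42% of the way to its product bond order at the transition state of the formyl member, and C4-C9 has covered 27% of the way to its product bond order. For the nitro member, C4-C9 has covered 29% of the way to its product bond order at the transition state of the nitro member, and C5-C7 has covered 37% of the way to its product bond order. In the methoxycarbonyl structure, C4-C9 has covered 30% of the way to its product bond order at the transition state of the methoxycarbonyl member, and C5-C7 has covered 39% of the way to its product bond order. The cyano member completes the set: C4-C9 has covered 32% of the way to its product bond order at the transition state of the cyano member, and C5-C7 has covered 40% of the way to its product bond order.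

One atom remains, C9, which carries the varied group. In rising order of the charge on C9 at the transition state: the formyl member, -0.19 e, and the methoxycarbonyl member, -0.19 e, and the cyano member, -0.18 e, about the same; the nitro member, -0.10 e.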